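Study notes on one step, with the reaction as drawn: `c1(ccccc1NC(=O)[C@H](C)[N:2]1CCCN(C(=O)CC)CC1)C(C)=O.[CH3:4][Cl:6]>>CCC(=O)N1CCC[N@+:2]([C@@H](C)C(=O)Nc2ccccc2C(C)=O)([CH3:4])CC1.[Cl-:6]`.

The forecaster's first thought was about charge. It reasoned that two neutral molecules become an ion pair here, and it judged that separating that charge should be costly. The change drawn is a halide displacement at carbon by a tertiary amine.

The substrate carries a seven-membered ring with two nitrogens. One of them bears a propanoyl group. The other is N2, which also bears a carbon with a methyl group and an amide carbonyl. The amide nitrogen is bonded to a benzene ring with an ortho acetyl group. In this step N2-C4 forms and C4-Cl6 breaks.

The forecaster expected the cost of charge separation to keep the barrier up even for a decent nucleophile. The forecaster thought the lone pair on N2 fairly accessible. The branched carbon next to N2 should withdraw electron density and should raise the barrier somewhat compared with a simple trialkylamine. The dipoles of the two amide groups and the acetyl group should work against this and should help stabilise the growing positive charge on nitrogen. Attraction between the chloromethane and the large substrate should help as well. From these opposing effects the forecaster inferred a figure for the barrier. For the transition state it expected C4-Cl6 to be strongly stretched from its normal length. It expected N2-C4 to be clearly longer than a finished bond to a quaternary nitrogen. The branched carbon should keep that distance slightly long.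

Now the calculation. The origin of both geometries and energies is OrbMol v2 (a neural network potential). The scale is gas-phase electronic energy, from the separated molecules, where nothing else is named.

How high is the step? Computed, it has a 28.0 kcal/mol barrier. The blind forecast of 20.0 kcal/mol for the barrier ended up 8.0 kcal/mol too low. A single starting conformer underlies the barrier.

Next, the look of the saddle point. Charges and Wiberg bond orders are those of GFN2-xTB. The substrate has given up charge at the saddle point, and the chloromethane has taken up charge at the transition state. The two changing bonds show a bond order of 0.41 for N2-C4 at the saddle and a bond order of 0.50 for C4-Cl6.

Now the lengths, bond by bond. For the new bond between nitrogen and the methyl carbon, the computation returns N2-C4 of length 1.50 Å at the product end, and N2-C4 measuring 1.98 Å in the transition structure. The forecast of 1.98 Å for N2-C4 came out right to the printed digit.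

The bond to chlorine has C4-Cl6 at 1.79 Å at the path's start, against C4-Cl6 measuring 2.32 Å in the transition structure. The forecast of 2.40 Å for C4-Cl6 came out 0.08 Å too long. The potential stands in for ωB97M-V in def2-TZVPD.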